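On the reactant side of `C=[C:4]([N:3]=[C:5]=O)[CH3:2]>>C=[C:4]=[N:3][C:5](=O)[CH3:2]`, C4 is an alkene carbon that bears a methylene end through its double bond, the methyl carbon C2 and the nitrogen N3 of an isocyanate group. A class here gathers steps in which the same bonds change; in this step a carbon-carbon bond forms, a carbon-carbon bond breaks, a carbon-nitrogen single bond becomes a double bond and a carbon-nitrogen double bond becomes a single bond; its fellow members are steps that start from one molecule, from two public data sets, recomputed here. The sorting looks at the changing bonds and at which of them share an atom, at nothing beyond in the molecule; the members hold up to 10 non-hydrogen atoms. The reactant `C=[C:4]([CH3:2])[N:3]=[C:5]=O` is an isocyanate with an alkenyl group on nitrogen. N3 stands between C4 and C5, joined to C4 by a single bond and to C5 by a double bond, and C5 carries a doubly bonded oxygen as its other neighbour. C2 is a methyl carbon whose one bond to a heavy atom runs to C4; through C4 and N3 it stands three bonds from C5. Four atoms take part in the change, C2, C4, N3 and C5, and at the saddle point they form a ring of four atoms. The bond C2-C4 breaks and C2-C5 forms; C4-N3 rises to a double bond and N3-C5 drops to a single bond. New in the product `C=[C:4]=[N:3][C:5]([CH3:2])=O`, a ketenimine, are the acetyl group on N3, in which C5 bears C2 and the oxygen, and the run of two double bonds at C4, which now bears the methylene end and N3 alone. Measured from the minimum at the reactant end of the path, the two barriers share one level, B3LYP-D3(BJ)/def2-SVP, which also gave geometries and harmonic frequencies; the gas counts as ideal, 1 atm, 298.15 K; in this class one molecule passes through the saddle point. Zero-point energy, thermal enthalpy and entropy all change on the way up; the first two changes, and minus the temperature times the third, make the electronic barrier a free energy of activation. The electronic barrier of this step, 95.9 kcal/mol, becomes 92.9 kcal/mol in free energy: the correction amounts to -3.0 kcal/mol. Over 139 counted steps of the class: a median correction of -2.2 kcal/mol, -4.0 kcal/mol to -0.6 kcal/mol for four in five; this step's correction lies inside that range. For a further step of the class: its electronic barrier less 2.2 kcal/mol, margin 1.8 kcal/mol: enough in at least four of five counted steps. What the median correction gives here, 93.7 kcal/mol, misses the computed 92.9 kcal/mol by 0.8 kcal/mol: inside the margin.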